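`Br[C:2]([CH:6]=[CH2:1])=[CH2:4].CC(C)OC[CH:3]=[O:5]`

What do people mean by "the barrier" when one saddle point can be quoted with so many different numbers?

Let us begin with the ring of atoms in which the bonds change: six of them at the transition state, which is exo, namely C1, C6, C2, C4, O5 and C3. The step is drawn like this: `Br[C:2]([CH:6]=[CH2:1])=[CH2:4].CC(C)OC[CH:3]=[O:5]>>CC(C)OC[C@@H:3]1[CH2:1][CH:6]=[C:2](Br)[CH2:4][O:5]1`. The step drawn here, read from left to right, is a hetero-Diels-Alder reaction of a diene with a heterodienophile.

Read the two sides and you can list the changes. C1-C3 is a new bond and C4-O5 is a new bond, so two bonds form and the ring closes. C3-O5 drops to a single bond. C1-C6 drops to a single bond. C2-C4 drops to a single bond. C6-C2 rises to a double bond. In the product the bromine is still bonded to C2, and C3 still carries the side chain with its ether oxygen.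

What, then, stands between the separated molecules and the saddle point? How high is it, how does the figure move from one kind of energy to the next, and how does it move from one level or medium to another?

A figure needs a reference. Unless something else is named, barriers are counted from the separated molecules and given in electronic energy, in the gas phase, at ωB97M-V/def2-TZVP//B3LYP-D3(BJ)/def2-SVP. The calculation gives the saddle point a 25.0 kcal/mol barrier above the separated molecules, in electronic energy at ωB97M-V/def2-TZVP//B3LYP-D3(BJ)/def2-SVP in the gas phase.

Now go through the kinds of energy, starting from that bare electronic energy. Zero-point energy is the vibrational energy that a molecule keeps even in its lowest vibrational state. The zero-point correction brings a 27.4 kcal/mol barrier above the separated molecules, in electronic energy with zero-point energy at ωB97M-V/def2-TZVP//B3LYP-D3(BJ)/def2-SVP in the gas phase. In enthalpy the saddle point has a 26.5 kcal/mol barrier above the separated molecules, in enthalpy at ωB97M-V/def2-TZVP//B3LYP-D3(BJ)/def2-SVP in the gas phase. For free energy the harmonic treatment gives a 40.9 kcal/mol barrier above the separated molecules, in free energy (harmonic, 1 atm) at ωB97M-V/def2-TZVP//B3LYP-D3(BJ)/def2-SVP in the gas phase. Treating the low modes after Grimme gives a 41.7 kcal/mol barrier above the separated molecules, in free energy (low modes after Grimme, 1 atm) at ωB97M-V/def2-TZVP//B3LYP-D3(BJ)/def2-SVP in the gas phase. The standard state is the remaining choice. With the molar standard state, the harmonic treatment gives a 39.0 kcal/mol barrier above the separated molecules, in free energy (harmonic, 1 M) at ωB97M-V/def2-TZVP//B3LYP-D3(BJ)/def2-SVP in the gas phase. That standard state with the low modes after Grimme gives a 39.8 kcal/mol barrier above the separated molecules, in free energy (low modes after Grimme, 1 M) at ωB97M-V/def2-TZVP//B3LYP-D3(BJ)/def2-SVP in the gas phase.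

Hold the structures fixed and change only the level of theory. One set of structures, the saddle point and the minima on both sides as optimised at B3LYP-D3(BJ)/def2-SVP, gives a barrier in electronic energy above the separated molecules in the gas phase of 18.8 kcal/mol at B3LYP-D3(BJ)/def2-SVP, 17.4 kcal/mol at B3LYP-D3(BJ)/6-31G(d), 23.0 kcal/mol at B3LYP-D3(BJ)/def2-TZVP, 20.9 kcal/mol at M06-2X/6-31G(d) and 25.0 kcal/mol at ωB97M-V/def2-TZVP. Two comparisons keep the functional of the geometry. Set against B3LYP-D3(BJ)/def2-SVP, B3LYP-D3(BJ)/6-31G(d)//B3LYP-D3(BJ)/def2-SVP lowers the barrier, counted from the separated molecules, by 1.4 kcal/mol; both barriers are in electronic energy in the gas phase. Set against B3LYP-D3(BJ)/def2-SVP, B3LYP-D3(BJ)/def2-TZVP//B3LYP-D3(BJ)/def2-SVP raises the barrier, counted from the separated molecules, by 4.2 kcal/mol; both barriers are in electronic energy in the gas phase. One more comparison changes both the functional and the basis set. Set against B3LYP-D3(BJ)/def2-SVP, M06-2X/6-31G(d)//B3LYP-D3(BJ)/def2-SVP raises the barrier, counted from the separated molecules, by 2.1 kcal/mol; both barriers are in electronic energy in the gas phase.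

Last come the continuum solvents, two of them, each with two models. At B3LYP-D3(BJ)/def2-SVP, in electronic energy, a conductor-like polarizable continuum model of acetonitrile in place of the gas phase raises the barrier, counted from the separated molecules, by 2.3 kcal/mol, and at B3LYP-D3(BJ)/def2-SVP, in electronic energy, the SMD (solvation model based on density) continuum model of acetonitrile in place of the gas phase raises the barrier, counted from the separated molecules, by 1.5 kcal/mol. The second solvent gives a further pair. At B3LYP-D3(BJ)/def2-SVP, in electronic energy, a conductor-like polarizable continuum model of toluene in place of the gas phase raises the barrier, counted from the separated molecules, by 1.2 kcal/mol, and at B3LYP-D3(BJ)/def2-SVP, in electronic energy, the SMD (solvation model based on density) continuum model of toluene in place of the gas phase moves the barrier, counted from the separated molecules, by 0.8 kcal/mol: the two values count as about the same.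

Where does the step lead? The step has a -24.2 kcal/mol reaction energy between the minima at the two ends of the path, in electronic energy at B3LYP-D3(BJ)/def2-SVP in the gas phase. The step has a -25.6 kcal/mol reaction energy between the minima at the two ends of the path, in electronic energy at ωB97M-V/def2-TZVP//B3LYP-D3(BJ)/def2-SVP in the gas phase.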